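In the step `CO[B:4](OC)[CH2:8][C:7]#[C:3]C.FC(F)(F)[CH:2]=[O:1]>>CO[B:4](OC)[O:1][C@H:2](C(F)(F)F)[C:3](C)=[C:7]=[CH2:8]`, the boron atom B4 carries two methoxy groups and the methylene carbon C8, and C8 is joined to C7 of the triple bond C3-C7. A methyl group sits on C3. The carbonyl carbon C2 carries a trifluoromethyl group and a hydrogen. Partner A is `C[C:3]#[C:7][CH2:8][B:4](OC)OC`, which bears C3, B4, C7 and C8, and partner B is `[O:1]=[CH:2]C(F)(F)F`, which bears O1 and C2. As drawn, from left to right, this step is a propargylboration of an aldehyde, in which the far end of the triple bond takes the carbonyl carbon over a ring of six. Two bonds form, C3-C2 and B4-O1, and one breaks, C8-B4. Meanwhile C7-C8 rises to a double bond, the triple bond C3-C7 becomes a double bond, and O1-C2 drops to a single bond. In the product, B4 carries three oxygen atoms, and C3, C7 and C8 are linked by two adjacent double bonds.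

Which partner's HOMO faces the other's LUMO across the narrower gap? The gap from the HOMO of partner A to the LUMO of partner B at B3LYP-D3(BJ)/def2-SVP, 4.1 eV, is smaller than the gap from the HOMO of partner B to the LUMO of partner A at B3LYP-D3(BJ)/def2-SVP, 9.5 eV. And how long are the three reacting bonds at the saddle point? The optimised structure, with a single imaginary frequency of 210i cm-1, has lengths of 2.37 Å for C3-C2 and 1.63 Å for B4-O1 and 1.71 Å for C8-B4 at the transition state. The reference points on the path are C8-B4 at 1.59 Å at the reactant end of the path, C3-C2 at 1.52 Å at the product end of the path and B4-O1 at 1.37 Å.

The bond orders are of Wiberg's kind, in the IAO basis and the charges are IAO charges, at B3LYP-D3(BJ)/def2-SVP. How far has each of the three bonds come, and does the oxygen reach boron at the same pace as C2 reaches C3? B4-O1 has made 54% of its change in bond order at the transition state, while C3-C2 has made 23% of its change in bond order. For the bond that breaks, C8-B4 has made 23% of its change in bond order. B4-O1 is further along than C3-C2 at the transition state. Along the path B4-O1 changes before C8-B4. Where does the saddle point lie between the two ends? On average the three forming and breaking bonds stand at 33% of their change in bond order at the transition state, and this is an early transition state. The path has a single stage.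

How high is the barrier, and where does the step end? Unless something else is named, barriers are counted from the complex of the two partners and given in electronic energy, in the gas phase, at ωB97M-V/def2-TZVP//B3LYP-D3(BJ)/def2-SVP. The calculation gives a barrier of 12.8 kcal/mol at ωB97M-V/def2-TZVP//B3LYP-D3(BJ)/def2-SVP in the gas phase, in electronic energy, above the complex of the two partners. The step ends with a reaction energy of -43.1 kcal/mol at ωB97M-V/def2-TZVP//B3LYP-D3(BJ)/def2-SVP in the gas phase, in electronic energy, between the minima at the two ends of the path.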